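`C[SiH:7](C)[CH2:6]/[CH:2]=[CH:1]/c1cccc([N+](=O)[O-])c1>>C[SiH:7](C)[C@H:1](c1cccc([N+](=O)[O-])c1)[CH:2]=[CH2:6]`

`CO/[CH:1]=[CH:2]/[CH2:6][SiH:7](C)C>>CO[C@@H:1]([CH:2]=[CH2:6])[SiH:7](C)C`

The two reactions drawn here belong to one class: read from left to right, each is a 1,3-silyl shift of an allylsilane.

Both members share one reacting chain of four atoms. The silicon atom Si7 carries two methyl groups and one hydrogen and is bonded to the methylene carbon C6; C6 is bonded to C2, and C2 is joined to C1 by a double bond drawn trans. In both reactions Si7-C1 forms and Si7-C6 breaks, so the silicon atom moves from one end of the three-carbon unit to the other. C2-C1 drops to a single bond, and C6-C2 rises to a double bond. The methyl groups and the hydrogen on silicon stay in place.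

The one group that differs stands on C1, the atom that gains the bond to silicon. In the 3-nitrophenyl member, C1 is bonded to a carbon of a benzene ring, and the nitro group stands further off, at the meta position of that ring. In the methoxy member, C1 is bonded to the oxygen of a methyl ether.

Each product has a terminal vinyl unit, with C6 as its methylene end. C2 links this unit to C1, which now carries silicon, one hydrogen and the varied group. C1 is thus a stereocentre in each product, and each is drawn as one enantiomer.

The level B3LYP-D3(BJ)/def2-SVP and the gas phase apply to every barrier here; the two barriers have the same kind of zero: the reactant at its lowest located minimum; both kinds of energy are computed on one set of geometries, optimised at B3LYP-D3(BJ)/def2-SVP, with the harmonic frequencies from there; gaps of 1.0 kcal/mol or less are left uncalled; for the free energies every molecule counts as an ideal gas at 1 atm and 298.15 K.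

In electronic energy the calculation gives 46.9 kcal/mol for the 3-nitrophenyl member and 57.5 kcal/mol for the methoxy member; the 3-nitrophenyl member's is the lower by 10.6 kcal/mol.

For the 3-nitrophenyl member the barrier in free energy is 47.5 kcal/mol, for the methoxy member it is 57.1 kcal/mol: the 3-nitrophenyl member has the lower barrier, by 9.6 kcal/mol.

Between electronic energy and free energy the two barriers move by +0.6 kcal/mol (the 3-nitrophenyl member) and -0.4 kcal/mol (the methoxy member): the gap (the methoxy member's barrier less the 3-nitrophenyl member's) goes from +10.6 kcal/mol to +9.6 kcal/mol and so moves by 1.0 kcal/mol.

For the 245 pairs counted in this class, which 186 reactions make up, a gap moves by 0.3 kcal/mol in the median where a barrier moves by 0.4 kcal/mol (sizes alone), and by 0.6 kcal/mol or less in eight pairs of ten; where the gap is called in electronic energy, in 158 pairs, the order holds in free energy in 145, turns in none and is too close to call in 13; this pair is one of those counted.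

Turning to a further pair of the class, the gap in electronic energy stands for the gap in free energy, give or take 0.6 kcal/mol in eight cases of ten; the barriers themselves move somewhat further: 0.4 kcal/mol in the median against 0.3 kcal/mol, less than twice as far; how true the harmonic treatment is lies outside these numbers.

With 1.0 kcal/mol, the move of this pair's gap lies beyond the allowance of 0.6 kcal/mol; the 3-nitrophenyl member has the lower barrier in electronic energy and in free energy alike: the order holds.

How often such an estimate holds was counted on some computed cases of the class; for further cases it may hold less often.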